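What does this step do to its atoms, and how far does its barrier depend on the way it is calculated?

Start with what sits at the reacting atoms as drawn, in `[CH:4]#[N+:9][NH-:8].CN(Cc1ccccc1)[C:3]#[N:1]>>CN(Cc1ccccc1)[c:3]1[nH:8][n:9][cH:4][n:1]1`. As drawn, from left to right, this step is a 1,3-dipolar cycloaddition of a nitrile imine to a nitrile.

The left-hand molecule is a chain of three heavy atoms, C4, N9 and N8, with nothing else attached but two hydrogens. C4 is a terminal carbon that bears one hydrogen and is joined to N9 by a triple bond. N9 is the middle atom of the chain; it bears no hydrogen and carries the formal positive charge. N8 is the other end of the chain; it bears one hydrogen and carries the formal negative charge. Neither end of the chain has a carbon substituent.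

The right-hand molecule has its reacting atoms in the cyano group, where C3 is triple-bonded to N1. N1 is a terminal nitrogen with no substituent. C3 is bonded to an amine nitrogen, and that nitrogen bears a methyl group and a benzyl group, whose methylene links it to a phenyl ring.

The drawn pairing joins the two ends of the chain to the two atoms of the cyano group: C4-N1 forms, and N8-C3 forms. C4-N9 and N1-C3 are triple bonds on the left and ring bonds on the right. New in the product is a five-membered ring of three nitrogens and two carbons, and the formal charges are gone: C3 bears the amine nitrogen as its substituent, while C4 and N8 each keep their hydrogen.

Gas phase, electronic energies, barriers from the separated molecules; the geometries come from B3LYP-D3(BJ)/def2-SVP. This step's barrier reads 9.6 kcal/mol at M06-2X/def2-TZVP and 8.2 kcal/mol at ωB97M-V/def2-TZVP, a move by -1.4 kcal/mol. For that change the class's median is -1.9 kcal/mol over 32 steps computed alike; eight of ten lie between -2.3 kcal/mol and -1.3 kcal/mol; this step lies inside that span. In eight of ten or more of these steps the class's median, added to the barrier at M06-2X/def2-TZVP, gave the barrier at ωB97M-V/def2-TZVP to within 0.6 kcal/mol: on a next step of the class computed alike allow for that much. On this step itself 9.6 kcal/mol with the median added gives 7.7 kcal/mol, 0.5 kcal/mol from the 8.2 kcal/mol at ωB97M-V/def2-TZVP: within that allowance; taken as it is, the barrier at M06-2X/def2-TZVP misses that at ωB97M-V/def2-TZVP by 1.4 kcal/mol; this step is itself among the 32 steps counted.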